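Here is my step, `CC(C)(C)[C@H]1C[C@H:1]2[N:8]=[N:3][C@:5]1(C)[N:2]=[N:4]2>>CC(C)(C)[C@H]1C[CH:1]=[N:8][N:3]=[C:5]1C.[N:4]#[N:2]`: how high is the barrier, and what does its transition state look like?

A forecaster looking only at these structures would think of the two nitrogen-nitrogen bridges straight away, and would expect one of them to leave as dinitrogen. The step drawn here, read from left to right, is a retro-Diels-Alder loss of dinitrogen from the bicyclic adduct of an azine and an alkene.

Read the drawing with me. The cage has three bridges of two atoms each between C5 and C1: N2 and N4, then N3 and N8, then a pair of carbons, the methylene group and the carbon bearing the tert-butyl group. C5 carries the methyl group, and C1 carries one hydrogen. C5-N2 and N4-C1 break, and that frees N2 and N4 as dinitrogen, where N2-N4 ends as a triple bond. In the six-membered ring that remains, C5-N3 and C1-N8 rise to double bonds, and N8-N3 drops to a single bond.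

Now follow the forecast. The forecaster reasoned that forming so strong a triple bond would release a great deal of energy. It expected the opening of the cage and the conjugated new ring to add to that driving force. The forecaster concluded that the barrier should be easy to cross, beneath what a hydrocarbon of the same class would need. The forecaster judged that such a strongly downhill step should have an early transition state. Both breaking bonds should then be stretched only moderately past a normal single bond. The forecaster reasoned that the extra substitution at C5 should help that carbon to part from N2, while C1 would have only its one hydrogen. The forecaster therefore expected C5-N2 to be stretched slightly further than N4-C1, with both still in the early range.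

With those expectations laid out, we can turn to the calculation and take one bond at a time. Start at C5 and its bond to N2, where the path has C5-N2 at 1.50 Å at the reactant end of the path and then C5-N2 at 1.85 Å at the transition state. The forecast of 2.15 Å for C5-N2 came out 0.30 Å too long. Now look across the cage to C1, where the calculation shows N4-C1 at 1.48 Å at the reactant end of the path and then N4-C1 at 1.78 Å at the transition state. The forecast of 2.05 Å for N4-C1 came out 0.27 Å too long.

Lengths are one measure, and bond orders are another. Bond orders are Wiberg bond orders in the IAO basis and charges are IAO charges, at B3LYP-D3(BJ)/def2-SVP. With that measure, ask how far each bond has travelled at the top of the climb. The two breaking bonds retain a bond order of 0.53 for C5-N2 at the transition state and a bond order of 0.59 for N4-C1. Inside the ring, the same structure has a bond order of 1.27 for C5-N3, a bond order of 1.26 for C1-N8 and a bond order of 1.54 for N8-N3. The departing nitrogen pair shows a bond order of 2.34 for N2-N4. C5-N2 has covered 44% of the way to its product bond order, and N4-C1 has covered 39% of the way to its product bond order. On average the two breaking bonds stand at 42% of their change in bond order. As to the look of the saddle point, the blind forecast that the transition state would be early does not hold: the transition state is central. At the transition state, C5-N2 and N4-C1 are about equally far along. Along the path the bonds change in one stage, and along the path C5-N2 and N4-C1 change together. The motion across the saddle point has a single imaginary frequency of 530i cm-1. Of the stretching of the two breaking bonds in the imaginary mode, C5-N2 makes up 48%.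

Consider the two departing nitrogen atoms as well. N2 has a charge of -0.12 e on N2 at the reactant end of the path and a charge of -0.07 e on N2 at the transition state. Its partner N4 has a charge of -0.11 e on N4 at the reactant end of the path and a charge of -0.05 e on N4 at the transition state.

That leaves your first question, the energy. What follows is free energy (harmonic, 1 M) at ωB97M-V/def2-TZVP on geometries from B3LYP-D3(BJ)/def2-SVP in the gas phase wherever nothing else is named, with each barrier counted from the reactant at its lowest located minimum. Across the whole step the calculation arrives at a reaction energy in free energy (harmonic, 1 M) between the separate, relaxed molecules of the two sides at ωB97M-V/def2-TZVP//B3LYP-D3(BJ)/def2-SVP in the gas phase that comes to -50.8 kcal/mol. For the climb to the saddle point it has a 9.8 kcal/mol barrier in free energy (harmonic, 1 M) above the reactant at its lowest located minimum at ωB97M-V/def2-TZVP//B3LYP-D3(BJ)/def2-SVP in the gas phase. The blind forecast of 22.0 kcal/mol for the barrier in free energy (harmonic, 1 M) above the reactant at its lowest located minimum at ωB97M-V/def2-TZVP//B3LYP-D3(BJ)/def2-SVP in the gas phase came out 12.2 kcal/mol too high.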